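`C[C:5](=[O:1])[C:2](c1ccncc1)=[C:7]=[O:3].[CH:9]#[CH:10]>>C[c:5]1[o:1][cH:9][cH:10][c:7](=[O:3])[c:2]1-c1ccncc1`

`C[C:5](=[O:1])[C:2](C(F)(F)F)=[C:7]=[O:3].[CH:9]#[CH:10]>>C[c:5]1[o:1][cH:9][cH:10][c:7](=[O:3])[c:2]1C(F)(F)F`

The two reactions shown share their class: either one, taken from left to right as drawn, is a [4+2] cycloaddition of an alpha-oxoketene with an alkyne to a 4H-pyran-4-one.

Single change between the two: C2 carries a 4-pyridyl group in the 4-pyridyl member and a trifluoromethyl group in the trifluoromethyl member. The rest of the drawing is shared, so I describe it once.

Left-hand side, two molecules. One is the alpha-oxoketene: C2 is bonded to the acetyl carbon C5, which has its double bond to O1, and by a double bond to C7, which is double-bonded to O3. The other is the alkyne, with C9 and C10 joined by a triple bond.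

Right-hand side, one molecule: a six-membered ring with one oxygen in it. Reading round it: O1, C5, C2, C7, C10, C9, and back to O1, with O3 as a carbonyl oxygen on C7.

New bonds: O1-C9 and C7-C10, and these close the ring. O1-C5 drops to a single bond, C2-C7 drops to a single bond, C9-C10 goes from triple to double, and C5-C2 rises to a double bond.

Now the group. On the left it sits on C2, and on the right it sits on C2 again, in the ring between C5 and C7. It stands directly on an atom whose bonds change, and that atom is next to C7, one end of a new bond.

The reaction energies compared are electronic ones, from the single level B3LYP-D3(BJ)/def2-SVP; reaction energies are ranked with their signs, the more negative being the lower, and not ranked at 1.0 kcal/mol or less apart; a reaction energy is, for both members, the difference between the separate, relaxed molecules of the two sides, left-hand side subtracted from right-hand side; reactants and products keep their gas-phase structures, and the solvent model is applied to these in a single-point calculation.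

In the gas phase the reaction energy of the 4-pyridyl member is -65.7 kcal/mol and that of the trifluoromethyl member -63.4 kcal/mol; the difference comes to 2.3 kcal/mol, and the lower value belongs to the 4-pyridyl member.

For the reaction energy in a conductor-like polarizable continuum model of acetonitrile the calculation returns -64.8 kcal/mol for the 4-pyridyl member and -64.5 kcal/mol for the trifluoromethyl member, 0.3 kcal/mol from each other: no lower member is named.

The difference, the trifluoromethyl member's reaction energy less the 4-pyridyl member's, is what a formal exchange would cost or give: the trifluoromethyl member's reaction forwards together with the 4-pyridyl member's backwards.

The step from the gas phase to the conductor-like model of acetonitrile changes the reaction energy of the 4-pyridyl member by +0.9 kcal/mol and that of the trifluoromethyl member by -1.1 kcal/mol; the difference reads +2.3 kcal/mol in the gas phase and +0.3 kcal/mol in the conductor-like model of acetonitrile and so changes by 2.0 kcal/mol.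

For 333 pairs from 229 reactions of the class, the median shift of a reaction energy is 0.9 kcal/mol in size, the median change of a difference 0.4 kcal/mol; eight in ten differences change by 1.1 kcal/mol or less; a lower member is named in the gas phase in 217 pairs; in the conductor-like model of acetonitrile that member stays lower in 196, gives way in 1, and the call is too close in 20; this pair is part of that count.

On a further pair from this class, estimate the difference in the conductor-like model of acetonitrile by the one in the gas phase; eight times out of ten the two lie within 1.1 kcal/mol; in 196 of the 217 ranked pairs the lower member stays the same; the 0.4 kcal/mol of a difference compares with 0.9 kcal/mol for a reaction energy on its own: at least double; the accuracy of the continuum model is not what these counts test.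

For this pair the rule is off by 2.0 kcal/mol, a miss outside the 1.1 kcal/mol that covers eight pairs in ten; the ranking that can be given in the gas phase, with the 4-pyridyl member lower, is too close to call in the conductor-like model of acetonitrile.

How often such an estimate holds was counted on some computed cases of the class; for further cases it may hold less often.

The gas-phase reaction energies are better taken from ωB97M-V/def2-TZVP, which on the same geometries gives -59.5 kcal/mol for the 4-pyridyl member and -56.4 kcal/mol for the trifluoromethyl member.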